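Here is today's case on the board, so read the groups at the reacting atoms with me: `O=[c:7]1[o:5][n:8][c:3](-[c:1]2cccc(-c3cccc(F)c3)c2)[o:4]1>>O=[C:7]=[O:5].Fc1cccc(-c2ccc[c:1]([N:8]=[C:3]=[O:4])c2)c1`. What sits on C3? An aryl ring, attached through its carbon C1. That ring bears a fluorophenyl group meta to C1, and the fluorine stands meta on the outer ring. The labels mark no other atom of the two benzene rings. And what stands next to C3? Two ring atoms, O4 and N8. N8 has just two neighbours, C3 and O5, and it bears no substituent of its own. Go on round the five-membered ring and you meet C7, which stands between O5 and O4 and carries a carbonyl oxygen outside the ring. So the ring holds two oxygens, one nitrogen and two carbons.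

Now look at the right-hand side. Where has C7 gone? It stands in carbon dioxide, bonded to O5 and to its carbonyl oxygen. Where has the aryl group gone? C1 stands on N8, and N8, C3 and O4 make up an isocyanate group. You can write the bond changes straight off the two drawings. C1-C3 breaks and C1-N8 forms. The aryl group thus passes from carbon to the neighbouring nitrogen. N8-O5 breaks, and C7-O4 breaks. That makes three bonds broken and one new bond, and the ring is gone. Now look at the two ring oxygens: O4 keeps C3 as its partner, and O5 keeps C7. C3-O4 rises to a double bond, and O5-C7 rises to a double bond. The ring divides: C7 and O5 leave with the carbonyl oxygen, and N8, C3 and O4 stay with the aryl group. All of these changes belong to the same step. How high does its path go?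

No structure was relaxed in a solvent: each number there rests on single points at the gas-phase geometries and is set against the gas phase; energies are electronic, at B3LYP-D3(BJ)/def2-SVP, the barrier counted from the minimum at the reactant end of the path; 0.5 kcal/mol or less counts as about the same. At one end of this path stands the ring with its aryl group on C3, and at the other end stand carbon dioxide and the isocyanate. For this step the calculation finds a barrier of 42.3 kcal/mol in the gas phase. In acetonitrile the conductor-like model lowers the barrier by 0.7 kcal/mol and SMD lowers it by 0.8 kcal/mol. In toluene the conductor-like model lowers the barrier by 0.4 kcal/mol and SMD lowers it by 0.3 kcal/mol: both count as about the same as in the gas phase. Between the two solvents in the conductor-like model the barrier differs by 0.3 kcal/mol, which counts as about the same. Turn back now to the ring and the aryl carbon C1 on C3. Charges are IAO charges. As drawn, the labelled atoms are the aryl carbon C1 and the ring atoms C3, O4, C7, O5 and N8: at them C1-N8 forms, C1-C3, N8-O5 and C7-O4 break, and C3-O4 and O5-C7 rise to double bonds. The labelled atoms bear 0.36 e more charge, whatever its sign, at the transition state than at the reactant end of the path. Of every 100 steps computed alike whose labelled atoms bear over 0.10 e more charge, signs aside, at the transition state, acetonitrile in the conductor-like model lowers the barrier in 62, leaves it about the same in 21 and raises it in 17: this step is one of the 62 with the lower barrier; in SMD acetonitrile lowers this step's barrier.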